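`C[C:9]1=[C:8](Br)[C@@H:5]2[C:1](=O)[O:4][C@H:10]1[C:11](C(F)(F)F)=[CH:7]2`

Two bonds have to break, C5-C1 and C10-O4, and the drawing has none to make: `C[C:9]1=[C:8](Br)[C@@H:5]2[C:1](=O)[O:4][C@H:10]1[C:11](C(F)(F)F)=[CH:7]2>>O=[C:1]=[O:4].C[c:9]1[cH:10][c:11](C(F)(F)F)[cH:7][cH:5][c:8]1Br`. As drawn, from left to right, this step is a retro-Diels-Alder loss of carbon dioxide from the bicyclic adduct of a 2-pyrone and an alkyne.

The reactant is a bicycle with C5 and C10 as its bridgeheads, each carrying one hydrogen. Three bridges of two atoms join these bridgeheads. One is the lactone link: C1 is the carbonyl carbon, bonded to C5, and O4 is the ring oxygen, bonded to C10. The second bridge runs from C5 to C8, which carries a bromine atom, and on to C9, which carries a methyl group and is bonded to C10; C8 and C9 share a double bond. The third runs from C5 to C7, which carries a hydrogen, and on to C11, which carries a trifluoromethyl group and is bonded to C10; C7 and C11 share a double bond.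

The lactone bridge comes away as carbon dioxide, in which O4-C1 rises to a double bond. The other product is the benzene ring built on the six remaining carbons. In that ring, C5-C7, C5-C8, C10-C11 and C10-C9 gain double-bond character, and C8-C9 and C7-C11, drawn double in the reactant, become ring bonds of the benzene. The bromine and the methyl group stand on neighbouring carbons of the product, and the trifluoromethyl group stands para to the bromine.

The barriers told here are electronic energies, all at B3LYP-D3(BJ)/def2-SVP; the zero of every barrier is the reactant at its lowest located minimum; the structures are the gas-phase ones throughout, and a solvent model is laid on them in single-point calculations. This step has a barrier of 16.6 kcal/mol in the gas phase and one of 15.8 kcal/mol in a conductor-like polarizable continuum model of acetonitrile, a shift of -0.8 kcal/mol with the change of medium. In the class as counted, 367 steps, the median of the shifts is -1.0 kcal/mol, and -1.8 kcal/mol to -0.2 kcal/mol is the span of eight in ten; this step is one of the counted; it lies within that span. If a further step of this class is in question, the barrier in the conductor-like model of acetonitrile is estimated as the one in the gas phase less 1.0 kcal/mol, in most cases within 0.8 kcal/mol (so far does the span reach from its median); the margin takes up the spread of the shift: how near a continuum model comes to a real solvent is another matter; more than half of the median shift is margin here (0.8 kcal/mol of 1.0 kcal/mol): the direction carries to a further step, the size much less so. For the step at hand, 16.6 kcal/mol less 1.0 kcal/mol gives 15.6 kcal/mol, and the calculation in the conductor-like model of acetonitrile has 15.8 kcal/mol, a distance of 0.2 kcal/mol, inside the margin; had nothing been taken off, 0.8 kcal/mol would lie between the two.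

How often such an estimate holds was counted on some computed cases of the class; for further cases it may hold less often.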